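Bonds to make and break, read from `CC[C:3](=[O:8])/[C:2](COC)=[C:4](/C)[O:5][SiH3:9]>>CC/[C:3]([O:8][SiH3:9])=[C:2](\COC)[C:4](C)=[O:5]`: O8-Si9 forms and O5-Si9 breaks. As drawn, from left to right, this step is a 1,5-shift of a silyl group between the two oxygens of a silyl enol ether of a 1,3-dicarbonyl compound. The reactant is a silyl enol ether: O5 carries the silyl group and sits on C4, and C4 is double-bonded to C2. C4 also bears a methyl group. C2 bears a methoxymethyl group and is joined by a single bond to C3, the ketone carbon, which holds O8 as its carbonyl oxygen and carries an ethyl group. Si9, with its three hydrogens, passes from O5 to O8. In the drawing, C3-C2 rises to a double bond and C4-O5 rises to a double bond, while O8-C3 drops to a single bond and C2-C4 drops to a single bond. The product is a silyl enol ether too, with O8 as the silylated oxygen on C3, and C3 double-bonded to C2. Its ketone carbon is C4, with O5 as the carbonyl oxygen. No structure was relaxed in a solvent model: each such model acts on the gas-phase geometries as they are; barriers are told in electronic energy, at B3LYP-D3(BJ)/def2-SVP; each barrier stands above the reactant at its lowest located minimum. This step's barrier stands at 1.9 kcal/mol in a conductor-like polarizable continuum model of acetonitrile and at 1.7 kcal/mol in the SMD (solvation model based on density) continuum model of acetonitrile, and the shift is -0.2 kcal/mol. In the class as counted, 171 steps, the same change of model shifts the barrier by -0.2 kcal/mol in the median, and by -0.3 kcal/mol to -0.2 kcal/mol in eight of ten; this step, itself counted, lies at the upper edge of that span. Should a further step of the class come up, the estimate of the barrier in the SMD model of acetonitrile is the value in the conductor-like model of acetonitrile less 0.2 kcal/mol; that estimate has a margin of 0.1 kcal/mol, the span's greatest distance from the median; what the margin covers is the shift's spread among the counted steps, not a model's error. Put to this step, the rule gives 1.9 kcal/mol less 0.2 kcal/mol, or 1.7 kcal/mol: to the tenth the barrier computed in the SMD model of acetonitrile; had nothing been taken off, 0.2 kcal/mol would lie between the two.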